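Groups at the reacting atoms, read off the drawing: `C[C:5]1=[C:9](c2cccc(Cl)c2)[CH2:6][S:3](=O)(=O)[CH2:7]1>>C[C:5]([C:9](c1cccc(Cl)c1)=[CH2:6])=[CH2:7].O=[S:3]=O`. On the left, C5 carries a methyl group and C9 carries an aryl ring with a chlorine at a meta position. The methylene carbons C6 and C7 are both bonded to S3, and S3 also carries two oxygens, each by a double bond. The ring of the reactant has five atoms. As drawn, from left to right, this step is a cheletropic loss of sulfur dioxide from a 3-sulfolene to a diene.

On the right stand two separate molecules. One is the diene `C[C:5]([C:9](c1cccc(Cl)c1)=[CH2:6])=[CH2:7]`, an open chain of four carbons in the order C7, C5, C9, C6, with methylene ends at C6 and C7. The other is `O=[S:3]=O`, three atoms in all: S3 and its two oxygens, with no carbon partner. C6-S3 breaks, and C7-S3 breaks in the same step. Each carbon-carbon link of the diene already stands in the ring, and no new connection between atoms appears on the product side. C6-C9 rises to a double bond, and C5-C7 rises to a double bond. C9-C5 drops to a single bond, the link between those two double bonds. C6 and C7 each hold two hydrogens and no other substituent. The two sulfur-carbon bonds differ as drawn: C6-S3 has the aryl-bearing C9 as the neighbour of its carbon, C7-S3 has the methyl-bearing C5.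

The geometries come from B3LYP-D3(BJ)/def2-SVP and stay the same at both levels; all energies are electronic energies in the gas phase; reaction energies are differences between the separate, relaxed molecules of the two sides. For this step the calculation gives a reaction energy of 3.7 kcal/mol at B3LYP/def2-SVP and of 10.2 kcal/mol at B3LYP-D3(BJ)/def2-SVP: a shift of +6.5 kcal/mol. In this class, with 493 steps counted, the same change of level shifts the reaction energy by +7.6 kcal/mol in the median, by +6.3 kcal/mol to +10.1 kcal/mol in eight of ten; this step is among those counted and lies inside that span. With a further step of this class in hand, its reaction energy at B3LYP/def2-SVP plus 7.6 kcal/mol stands for the one at B3LYP-D3(BJ)/def2-SVP; 2.5 kcal/mol is the margin, that span's farthest reach from its median; that margin is on the change of level alone. This step by the rule: 3.7 kcal/mol plus 7.6 kcal/mol comes to 11.3 kcal/mol; the calculation at B3LYP-D3(BJ)/def2-SVP has 10.2 kcal/mol; the difference, 1.1 kcal/mol, is inside the margin. On the same geometries the more reliable ωB97M-V/def2-TZVP gives this step a reaction energy of +19.3 kcal/mol.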